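In `C1CC[S:5]CC1` the sulfur S5 stands between two methylene groups of a saturated ring. The ring in that molecule has six members. In `C[CH2:1][Br:3]` the carbon C1 carries a methyl group, two hydrogens and the bromine Br3. As drawn, the step reads `C1CC[S:5]CC1.C[CH2:1][Br:3]>>C[CH2:1][S+:5]1CCCCC1.[Br-:3]`. The new bond S5-C1 forms and C1-Br3 breaks in the same step. S5 then carries three carbon substituents and a formal positive charge, and Br3 leaves as an anion. As drawn, from left to right, this step is a bimolecular alkylation of a sulfide by an alkyl halide to a sulfonium salt.

One saddle point connects the two ends of this path, and its barrier can be quoted as several numbers, each correct for its own zero, level and medium. How high is the barrier? From which starting point is it counted? How does the number respond when the level of theory or the medium is changed? And where does the step lead?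

Unless something else is named, an energy here is an electronic energy at ωB97M-V/def2-TZVP on geometries from B3LYP-D3(BJ)/ma-def2-SVP (with p functions on hydrogen) in a conductor-like polarizable continuum model of acetonitrile, and a barrier is counted from the separated molecules; the geometries were optimised in that medium too. For the two molecules of this step, the calculation yields a 23.0 kcal/mol barrier in electronic energy above the separated molecules at ωB97M-V/def2-TZVP//B3LYP-D3(BJ)/ma-def2-SVP (with p functions on hydrogen) in a conductor-like polarizable continuum model of acetonitrile. The two partners also form a complex, which offers a second zero for the count. Counting from this complex yields a 20.4 kcal/mol barrier in electronic energy above the complex of the two partners at ωB97M-V/def2-TZVP//B3LYP-D3(BJ)/ma-def2-SVP (with p functions on hydrogen) in a conductor-like polarizable continuum model of acetonitrile. How far apart do the two zeros lie where the geometries were optimised? Counted from the complex of the two partners the barrier in electronic energy at B3LYP-D3(BJ)/ma-def2-SVP (with p functions on hydrogen) in a conductor-like polarizable continuum model of acetonitrile is 2.1 kcal/mol lower than counted from the separated molecules. One caution: in a basis of this size each partner borrows the other's basis functions once the two are close, which lowers the complex and the transition state by a few kcal/mol against the separated molecules (basis-set superposition).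

The same geometries can then be carried to other levels of theory. Side by side, the barrier in electronic energy above the separated molecules in a conductor-like polarizable continuum model of acetonitrile, always with the saddle point and the minima on both sides as optimised at B3LYP-D3(BJ)/ma-def2-SVP (with p functions on hydrogen), comes to 16.8 kcal/mol at B3LYP-D3(BJ)/ma-def2-SVP (with p functions on hydrogen), 23.2 kcal/mol at M06-2X/def2-TZVP, 20.1 kcal/mol at PBE0-D3(BJ)/def2-TZVP and 23.0 kcal/mol at ωB97M-V/def2-TZVP.

The medium comes last, with three cases to set beside each other. For the first of them, going from the gas phase to a conductor-like polarizable continuum model of dichloromethane at B3LYP-D3(BJ)/ma-def2-SVP (with p functions on hydrogen), both on the geometries optimised in a conductor-like polarizable continuum model of acetonitrile, in electronic energy, lowers the barrier, counted from the separated molecules, by 8.0 kcal/mol. For the second, going from the gas phase to a conductor-like polarizable continuum model of acetonitrile at B3LYP-D3(BJ)/ma-def2-SVP (with p functions on hydrogen), both on the geometries optimised in a conductor-like polarizable continuum model of acetonitrile, in electronic energy, lowers the barrier, counted from the separated molecules, by 9.1 kcal/mol. For the third, going from the gas phase to a conductor-like polarizable continuum model of water at B3LYP-D3(BJ)/ma-def2-SVP (with p functions on hydrogen), both on the geometries optimised in a conductor-like polarizable continuum model of acetonitrile, in electronic energy, lowers the barrier, counted from the separated molecules, by 9.3 kcal/mol.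

The last question concerns the far end of the path, where the sulfonium salt stands. The path has a reaction energy in electronic energy between the minima at the two ends of the path at B3LYP-D3(BJ)/ma-def2-SVP (with p functions on hydrogen) in a conductor-like polarizable continuum model of acetonitrile that comes to -13.4 kcal/mol. The step shows a reaction energy in electronic energy between the minima at the two ends of the path at ωB97M-V/def2-TZVP//B3LYP-D3(BJ)/ma-def2-SVP (with p functions on hydrogen) in a conductor-like polarizable continuum model of acetonitrile that comes to -13.6 kcal/mol.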